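`COc1ccc([C:1]2=[CH:9][C:3](=O)[C@@H:6]2Cl)cc1`

Bonds first. C3-C6 breaks, and no bond forms between atoms that were apart. C1-C6 rises to a double bond, C3-C9 rises to a double bond, and C9-C1 drops to a single bond. Whole step with labels: `COc1ccc([C:1]2=[CH:9][C:3](=O)[C@@H:6]2Cl)cc1>>COc1ccc(/[C:1]([CH:9]=[C:3]=O)=[CH:6]/Cl)cc1`.

The reactant, `COc1ccc([C:1]2=[CH:9][C:3](=O)[C@@H:6]2Cl)cc1`, is a ketone inside a four-membered all-carbon ring that also holds one double bond. Going round the ring: C1 is joined to C9 and C6, and C3 is joined to C9 and C6. C1 carries a para-methoxyphenyl group, attached directly to this ring carbon. C9 is the other alkene carbon of the ring and carries one hydrogen. C3 is the carbonyl carbon, with its oxygen as its only substituent outside the ring. C6 is the saturated ring carbon. It carries a chlorine and a hydrogen and is a stereocentre, drawn with a defined configuration. So the chlorine-bearing carbon has the carbonyl carbon on one side and the aryl-bearing carbon on the other.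

The product, `COc1ccc(/[C:1]([CH:9]=[C:3]=O)=[CH:6]/Cl)cc1`, has no four-membered ring; the aryl ring is its only ring. No atom leaves or joins, so the two structures are isomers. C3 keeps its oxygen and is now the middle carbon of a ketene. C9 keeps its hydrogen and links that ketene unit to C1. C1 keeps the aryl group and is the branch point of the chain, bonded to the aryl ring, C9 and C6. C6 keeps its chlorine and hydrogen and is now the end carbon of a chloroalkene. Its stereocentre is gone, and the product is drawn with a defined alkene geometry in its place. No bond of the aryl ring or the methoxy group changes.

For this reaction's class there is a card, counted over 59 reactions that we computed ourselves; as drawn, each is an electrocyclic ring opening of a cyclobutenone to a vinylketene, and each has a path that joins its two ends; all of them have an aryl or hetaryl group as their varied group. At ωB97M-V/def2-TZVP//B3LYP-D3(BJ)/def2-SVP in the gas phase, all energies are electronic; a barrier counts from the minimum at the reactant end of the path. Eight of ten barriers of the card lie between 24.1 kcal/mol and 37.2 kcal/mol; the median is 29.2 kcal/mol. The card's test on itself: each member is left out in turn and given the median of the others; the mean absolute error is 4.5 kcal/mol, and 20% of the estimates lie within two kcal/mol. Left out in its turn, this reaction is given 29.1 kcal/mol. Computed for this reaction itself, the barrier is 34.6 kcal/mol. This barrier lies inside the span in which eight of ten of the card's barriers lie. At 5.5 kcal/mol too low, the estimate's miss is larger than the card's mean error of 4.5 kcal/mol. At the saddle point, C3-C6: between 2.11 Å and 2.17 Å in eight of ten of the card's reactions, 2.13 Å by the card's estimate, 2.17 Å in the calculation. By how far its bonds have changed, this is a late transition state.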